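Notes to self, starting from the structures. At the reactant end of the path, no bond has started to change, and the molecule is `C[C:6]1=[CH:9][CH:5]=[CH:4][C@H:1]1[Si:8](C)(C)C`. The step as drawn is `C[C:6]1=[CH:9][CH:5]=[CH:4][C@H:1]1[Si:8](C)(C)C>>C[C:6]1=[CH:1][C@H:4]([Si:8](C)(C)C)[CH:5]=[CH:9]1`.

As drawn, from left to right, this step is a [1,5]-sigmatropic shift of a silyl group around a cyclopentadiene ring.

Now the atoms, one at a time. The ring has five carbons. In the reactant, C1 carries a hydrogen and the trimethylsilyl group, attached through Si8, and it is the one ring carbon outside the double bonds. Its ring neighbours are C6 and C4. C6 carries a methyl group, so the silicon-bearing carbon has a methyl-bearing neighbour on one side and a hydrogen-bearing neighbour on the other. C4, C5 and C9 each carry one hydrogen. The two ring double bonds are C9-C6 and C4-C5, and C5-C9 is the single bond joining them. Si8 carries three methyl groups, and these stay on it throughout.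

Now the changes. Si8-C1 breaks. Si8-C4 forms. That makes one bond formed and one broken, with silicon passing from C1 to its ring neighbour C4. Within the ring, C1-C6 rises to a double bond, and C5-C9 rises to a double bond. C4-C5 drops to a single bond, and C9-C6 drops to a single bond. All six changes belong to the same step.

The product is `C[C:6]1=[CH:1][C@H:4]([Si:8](C)(C)C)[CH:5]=[CH:9]1`, an isomer of the reactant. C4 is now the ring carbon outside the double bonds, and it carries a hydrogen and the trimethylsilyl group. Its ring neighbours are C1 and C5, each with one hydrogen, so the silicon-bearing carbon now has a hydrogen-bearing neighbour on both sides. C1 keeps its hydrogen and has C6 as its double-bond partner. C6 keeps its methyl group, and it has no bond to C4. C5 has C9 as its double-bond partner. C1 in the reactant and C4 in the product are both drawn as stereocentres.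

A bond's progress is the share made of its change in Wiberg bond order from end to end of the path; the energies, electronic, in the gas phase, at B3LYP-D3(BJ)/def2-SVP, count from the minimum at the reactant end of the path.

The step has a barrier of 15.5 kcal/mol and a reaction energy of -0.1 kcal/mol.

At the saddle point Si8-C4 measures 2.19 Å (bond order 0.39) and Si8-C1 measures 2.19 Å (bond order 0.38).

On the mean the two forming and breaking bonds have come 50% of their way at the saddle point; the 152 steps of its class computed alike show a median of 51%, eight of ten between 49% and 54%: this step lies at the lower edge of that span, within a point of its end.

Up to a reaction energy of +1.4 kcal/mol, their median, these steps make up the half with the lower reaction energies, with saddle points at a median of 50%; the other half at 52%: in this class the bonds have come less far at the saddle points of the steps with the lower reaction energies; this step is of the half with the lower reaction energies.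

Beside two other classes computed alike, from the most downhill on, each with its median reaction energy and the median of how far the bonds have come at its saddle points: 405 steps of the kind a 1,3-dipolar cycloaddition of a sulfine (a thiocarbonyl oxide) to an alkyne: -57.5 kcal/mol, 30%; 37 steps of the kind a transfer of two hydrogens from formic acid to an imine, drawn as one step: -17.3 kcal/mol, 50%; this step's own class, 152 steps: +1.4 kcal/mol, 51%.

A next step of this step's class has 3 points to allow for around the class's median: eight of ten or more of its steps keep within that; less far the lower that next step's reaction energy. At the more reliable ωB97M-V/def2-TZVP the median reaction energy for the 1,3-dipolar cycloaddition of a sulfine to an alkyne would be about -50 kcal/mol in place of -57.5 kcal/mol.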